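Where does the transition state lie on the path from `[CH2-]/[N+](C)=C/C(C)=O` and `N#C/C=C/C#N` to the ring, and do the two new bonds change together or one after the other?

At the reactant end of the path stand two molecules. The first is `CC(=O)/[CH:6]=[N+:1](\C)[CH2-:8]`. Its centre is N1, which carries a methyl group and a formal positive charge, and which is joined to C6 by a double bond and to C8 by a single bond. C6 bears a hydrogen and the acetyl group, while C8 is a methylene end with a formal negative charge. The second molecule is `N#C/[CH:7]=[CH:3]/C#N`, in which C7 and C3 are joined by a double bond and each bears a hydrogen and a cyano group.

The step drawn here, read from left to right, is a 1,3-dipolar cycloaddition of an azomethine ylide to an alkene.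

The drawn product is `CC(=O)[C@@H:6]1[N:1](C)[CH2:8][C@H:3](C#N)[C@H:7]1C#N`. It holds a five-membered ring with one nitrogen atom. Going round the ring, one meets N1, C6, C7, C3 and C8. Two bonds form: C6-C7 is one new bond and C8-C3 the other. C7-C3 and C6-N1 each drop to a single bond. In the drawn product N1 keeps its methyl group, C6 keeps the acetyl group, C3 and C7 keep one cyano group each, and no formal charge remains.

Three things are open. Does the path run through one stage or through several? How high is the transition state, and where does it lie? Do C6-C7 and C8-C3 change together or one after the other?

Barriers are counted from the complex of the two partners; unless something else is named they are given in electronic energy, in the gas phase, at B3LYP-D3(BJ)/def2-SVP. By bond order is meant the Wiberg bond order in the IAO basis, by charge the IAO charge.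

The path runs in one stage. In the calculation the transition state has a barrier of 1.3 kcal/mol in electronic energy above the complex of the two partners at B3LYP-D3(BJ)/def2-SVP in the gas phase. Beside it stands a barrier of 1.2 kcal/mol in electronic energy above the complex of the two partners at ωB97M-V/def2-TZVP//B3LYP-D3(BJ)/def2-SVP in the gas phase. The transition state lies at 23% of the stretch of the path in which the bonds change. Judged by how far the bond changes have come, the transition state is early. The calculation describes the acetyl carbonyl group as s-cis to the C6-N1 bond in the transition state.

The atoms to watch next are the two pairs that make the ring, C6 with C7 and C8 with C3. In the calculation, at 51% of the stretch of the path in which the bonds change the electronic energy at B3LYP-D3(BJ)/def2-SVP in the gas phase is 4.3 kcal/mol below the complex of the two partners, with C6-C7 at 2.24 Å (bond order 0.45), C8-C3 at 1.94 Å (0.65).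

Where on the stretch does each new bond pass the middle of its change? C6-C7 reaches half of its change at 59% of the stretch of the path in which the bonds change. C8-C3 reaches half of its change at 41% of that stretch.

The same two pairs of atoms are the thing to look at once more. Then, at 98% of the stretch of the path in which the bonds change the electronic energy at B3LYP-D3(BJ)/def2-SVP in the gas phase is 28.5 kcal/mol below the complex of the two partners, with C6-C7 at 1.69 Å (bond order 0.85), C8-C3 at 1.58 Å (0.92). The point at 98% of that stretch is not the path's end: its energy stands 7.2 kcal/mol above the minimum at the product end of the path. The calculation gives a -35.7 kcal/mol reaction energy in electronic energy between the minima at the two ends of the path at B3LYP-D3(BJ)/def2-SVP in the gas phase. For steps much like this one the more reliable ωB97M-V/def2-TZVP puts the reaction energy about 12 kcal/mol lower than B3LYP-D3(BJ)/def2-SVP does, which would make it about -48 kcal/mol for this step.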